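Which bonds have to be made and broken here? Look at `COc1ccc([C:3](=O)[O:5]/[CH:8]=[CH:7]\[CH:4]=[N:6]\C)cc1>>COc1ccc([C:3](=O)[N:6](C)/[CH:4]=[CH:7]\[CH:8]=[O:5])cc1`: N6-C3 has to form and O5-C3 has to break. The step drawn here, read from left to right, is a 1,5-shift of an acyl group from oxygen to nitrogen.

Now take the reactant apart with me. What is it? Read from the left and you have a benzene ring with a methoxy group, and para to that group stands C3, a carbonyl carbon. C3 carries its carbonyl oxygen, the benzene ring and O5. That is an ester. What does O5 bear on its other side? A chain of three carbon atoms, C8, C7 and C4, each with one hydrogen. C8 and C7 share a double bond, with O5 and C4 cis across it as drawn. C4 is doubly bonded to N6, an imine nitrogen with a methyl group and no hydrogen. Count the atoms from O5 along that chain and you reach N6 as the fifth. No atom on either side carries a formal charge.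

What happens to the bonds inside the chain? N6-C4 drops to a single bond, and so does C7-C8. C4-C7 rises to a double bond, and C8-O5 rises to a double bond as well.

And what do you have at the end? An amide: N6 now bears C3, its methyl group and C4. The chain ends at C8 in an aldehyde, with O5 as its carbonyl oxygen. C3 keeps its carbonyl oxygen and the benzene ring. N6 and C8 stand cis across the new C4-C7 double bond as drawn.

Electronic energies in the gas phase, barriers from the reactant at its lowest located minimum; both levels on geometries from B3LYP-D3(BJ)/def2-SVP. The barrier of this step: 13.1 kcal/mol at B3LYP-D3(BJ)/def2-SVP; 13.9 kcal/mol at ωB97M-V/def2-TZVP; the move, +0.8 kcal/mol. Among the 96 steps of its class computed alike the median move is +2.3 kcal/mol; between +1.2 kcal/mol and +3.1 kcal/mol lie eight of ten: this step lies under the lower end of that span. What to allow for on a next step of this class computed alike: 1.1 kcal/mol around the barrier at B3LYP-D3(BJ)/def2-SVP with the class's median added, as in eight of ten or more of these steps. For this step the sum did not come within the allowance: 15.4 kcal/mol, 1.5 kcal/mol from its barrier at ωB97M-V/def2-TZVP; with nothing added the two barriers lie 0.8 kcal/mol apart; this step is one of the 96 steps counted.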